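Student: What goes on along the path of this reaction, `c1coc(S[C:5]([O:1][CH2:9][CH:3]=[CH2:4])=[S:2])c1>>c1coc(S[C:5](=[O:1])[S:2][CH2:4][CH:3]=[CH2:9])c1`?

Tutor: Let us read the drawing slowly, starting with C5 on the left of the arrow. C5 carries three groups: a double bond to S2, a single bond to O1, and a sulfur that links it to the furan ring. O1 carries the allyl chain. In that chain C9 is the methylene carbon on O1, C3 is its neighbour, and C4 is the terminal methylene carbon, joined to C3 by a double bond. On the right of the arrow the same atoms are connected differently. C5 now has a double bond to O1, S2 holds C4, and the double bond of the chain stands between C9 and C3. The furan ring and its sulfur are drawn alike on both sides.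

From these two drawings, S2-C4 forms and O1-C9 breaks. C5-O1 rises to a double bond and S2-C5 drops to a single bond. C9-C3 rises to a double bond and C3-C4 drops to a single bond. O1, C5, S2, C4, C3 and C9 make up the ring of six atoms in which the bonds form and break, and at the transition state the calculation has that ring as a boat.

The step drawn here, read from left to right, is a [3,3] rearrangement of an O-allylic thiono compound to the S-allylic thiolo compound, drawn as one step.

Two matters stay open, and we take each one where the path reaches it. For the numbers, the level is B3LYP-D3(BJ)/def2-SVP in the gas phase, the energies are given in electronic energy and a barrier is counted from the minimum at the reactant end of the path, unless something else is named. Bond orders are Wiberg bond orders in the IAO basis.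

We follow the path from the reactant end. Take the atom pairs S2 and C4, then O1 and C9: once 25% of the stretch of the path in which the bonds change lies behind, the electronic energy at B3LYP-D3(BJ)/def2-SVP in the gas phase has come to 22.9 kcal/mol above the minimum at the reactant end of the path; S2-C4 measures 2.67 Å (bond order 0.18), O1-C9 measures 1.78 Å (0.57).

Where does the transition state lie? 35% of the stretch of the path in which the bonds change lies before the transition state.

And how far have the two bonds changed there? The two forming and breaking bonds have made 41% of their change in bond order at the transition state, on average: by that measure (under 40% early, over 60% late) it is central; where it lies on the way, in per cent of the stretch, is another measure.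

How high is that saddle point? The calculation gives a 24.1 kcal/mol barrier at B3LYP-D3(BJ)/def2-SVP in the gas phase, in electronic energy, above the minimum at the reactant end of the path. Beside it stands a 29.5 kcal/mol barrier at ωB97M-V/def2-TZVP//B3LYP-D3(BJ)/def2-SVP in the gas phase, in electronic energy, above the minimum at the reactant end of the path.

Do S2-C4 and O1-C9 change together, or one after the other? Along the path S2-C4 lags behind O1-C9. O1-C9 reaches half of its change at 34% of the stretch of the path in which the bonds change, and S2-C4 reaches half of its change at 50% of that stretch. The path has a single stage.

Turn again to S2-C4 and O1-C9, on the far side of the saddle point: once 96% of the stretch of the path in which the bonds change lies behind, the electronic energy at B3LYP-D3(BJ)/def2-SVP in the gas phase has come to 3.8 kcal/mol above the minimum at the reactant end of the path; S2-C4 measures 2.01 Å (bond order 0.87), O1-C9 measures 2.47 Å (0.03).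

The path goes on beyond the point at 96% of that stretch: the energy there is still 17.9 kcal/mol above the minimum at the product end of the path. The calculation gives a -14.1 kcal/mol reaction energy at B3LYP-D3(BJ)/def2-SVP in the gas phase, in electronic energy, between the minima at the two ends of the path.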